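Take the step as drawn, and ask which groups sit on the reacting atoms: `O=[C:2]=[CH:3]F.C1C[CH:9]=[CH:5]O1>>O=[C:2]1[C@@H:3](F)[C@H:5]2OCC[C@@H:9]12`. As drawn, from left to right, this step is a [2+2] cycloaddition of a ketene with an alkene to a cyclobutanone.

What do you see on the left? One molecule is a ketene: C2 carries a double bond to oxygen and a double bond to C3, and C3 carries a fluorine and a hydrogen. The other is a five-membered ring with one oxygen and two methylene groups, and its double bond joins C9 to C5. What are the neighbours of those two atoms? C5 is bonded to the ring oxygen, C9 to a ring methylene, and each carries one hydrogen. On the right you have a single molecule: a four-membered ring of C2, C3, C5 and C9, fused to the five-membered ring through C9-C5. Which bonds are new? C3-C5 and C2-C9 form. And which are gone? Two double bonds: C3-C2 drops to a single bond, and C9-C5 drops to a single bond. The product is drawn with a defined configuration at C3, C5 and C9.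

The comparison is of electronic energies in the gas phase; reaction energies are differences between the separate, relaxed molecules of the two sides; one set of geometries, optimised at B3LYP-D3(BJ)/def2-SVP, serves both levels. From B3LYP/def2-SVP to B3LYP-D3(BJ)/def2-SVP this step's reaction energy goes from -33.9 kcal/mol to -39.5 kcal/mol; the shift is -5.6 kcal/mol. For this class (85 counted steps), the shift has a median of -6.2 kcal/mol, eight of ten from -7.5 kcal/mol to -5.0 kcal/mol; this step is among those counted and lies inside that span. As to a further step of the class, take 6.2 kcal/mol off the value at B3LYP/def2-SVP, and the result estimates its reaction energy at B3LYP-D3(BJ)/def2-SVP; the margin is 1.3 kcal/mol (how far the span above reaches from its median); the margin tells how well the one level can stand in for the other in this class, not how accurate either is. Worked on this step, -33.9 kcal/mol less 6.2 kcal/mol makes -40.1 kcal/mol; the calculation at B3LYP-D3(BJ)/def2-SVP has -39.5 kcal/mol; 0.6 kcal/mol apart, inside the margin.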